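What path do these two molecules take when they join into one ring?

Let us begin at the reactant end, with the two molecules as drawn, `Brc1ccc([C:9]#[N+:8][CH2-:7])cc1` and `Fc1cc(F)cc([C:6]#[N:2])c1`. In `[CH2-:7][N+:8]#[C:9]c1ccc(Br)cc1` there is a chain of three atoms to read: C9, which carries the bromophenyl ring, then N8 with the formal positive charge, then C7, a methylene end with the formal negative charge. The bromine stands para to the ring carbon that holds C9. In `[N:2]#[C:6]c1cc(F)cc(F)c1` the cyano group has C6 on the ring and N2 at its other end, and the ring bears two fluorines, each meta to the carbon that holds C6.

Now read across to the product side, `Fc1cc(F)cc([C:6]2=[N:2][CH2:7][N:8]=[C:9]2c2ccc(Br)cc2)c1`. That molecule holds a new five-membered ring. Going round it, we meet C6, N2, C7, N8 and C9, and then C6 again. Two bonds form: C9-C6 and C7-N2. The aryl rings stay on their carbons, the bromophenyl ring on C9 and the difluorophenyl ring on C6. C6-N2 and C9-N8 are each drawn triple on the reactant side and double on the product side. The formal charges on N8 and C7 are gone from the drawing of the product.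

As drawn, from left to right, this step is a 1,3-dipolar cycloaddition of a nitrile ylide to a cyano group.

Two notes on the numbers come next, and then we walk along the path. The setting, unless another is named: electronic energy, B3LYP-D3(BJ)/def2-SVP, the gas phase, with a barrier measured from the complex of the two partners. The bond orders are of Wiberg's kind, in the IAO basis.

Start with the atoms that have to meet, C9 with C6 and C7 with N2: the point at 2% of the stretch of the path in which the bonds change has an electronic energy at B3LYP-D3(BJ)/def2-SVP in the gas phase of 8.9 kcal/mol above the complex of the two partners, with 2.63 Å for C9-C6 (bond order 0.06), 2.80 Å for C7-N2 (0.05).

Where on this stretch does the transition state lie? The transition state lies at 39% of the stretch of the path in which the bonds change. How high is it? The calculation finds a barrier that comes to 13.9 kcal/mol in electronic energy above the complex of the two partners at B3LYP-D3(BJ)/def2-SVP in the gas phase. Beside that figure stands a barrier that comes to 14.5 kcal/mol in electronic energy above the complex of the two partners at ωB97M-V/def2-TZVP//B3LYP-D3(BJ)/def2-SVP in the gas phase.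

How far have the forming bonds C9-C6 and C7-N2 come at that saddle point? At the transition state the two forming bonds stand, on average, at 24% of their change in bond order; under 40% counts as early and over 60% as late, so it is early; the per cent of the stretch measures something else, the place on the way. Along the path the bonds change in one stage.

Now look once more at C9-C6 and C7-N2, on the other side of the transition state: the point at 98% of the stretch of the path in which the bonds change has an electronic energy at B3LYP-D3(BJ)/def2-SVP in the gas phase of 38.0 kcal/mol below the complex of the two partners, with 1.62 Å for C9-C6 (bond order 0.95), 1.51 Å for C7-N2 (0.98). At 98% of that stretch the path is not yet at its end: the energy there lies 12.8 kcal/mol above the minimum at the product end of the path. For the whole step the calculation has a -50.8 kcal/mol reaction energy in electronic energy between the minima at the two ends of the path at B3LYP-D3(BJ)/def2-SVP in the gas phase.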